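Student: I can draw the arrows for this ring closure, but what does the molecule look like on the way, and how high is the hill?

Start with what the drawings themselves tell you. One partner is `[CH2-]/[N+](C)=C\C#N`, and with labels it is `C/[N+:2]([CH2-:8])=[CH:7]/C#N`. Its centre is the positively charged nitrogen N2, which carries a methyl group. On one side of N2 stands the methylene carbon C8, drawn with the negative charge. On the other side stands C7, drawn with a double bond to N2; C7 bears one hydrogen and the cyano group. The other partner is the alkyne `C#CCC`, with labels `CC[C:9]#[CH:5]`. Its triple bond joins C9, which carries the ethyl group, and C5, which carries only a hydrogen.

Now look at the product, `CC[C:9]1=[CH:5][CH2:8][N:2](C)[C@H:7]1C#N`. It holds a ring of five atoms: one nitrogen and four carbons. The two carbons on either side of the nitrogen have each been joined to one carbon of the former alkyne. Two bonds form: C7-C9 is a new bond, joining the carbon with the cyano group to the carbon with the ethyl group, and C8-C5 is a new bond, joining the methylene carbon to the unsubstituted alkyne carbon. Inside the alkyne, C9-C5 drops to a double bond, and inside the other partner, N2-C7 drops to a single bond. The formal charges on N2 and C8 are gone in the product, and C7 has become a stereocentre.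

That leaves the questions that a drawing cannot settle. How far apart are the carbon pairs near the start of the bond changes, and what has been paid in energy there? Where on the path does the transition state lie? How high is the barrier? Do the bonds change in one go or in separate stages?

Two conventions are needed for the walk along the path: the bond orders are of Wiberg's kind, in the IAO basis, and energies are given in electronic energy at B3LYP-D3(BJ)/def2-SVP in the gas phase, unless something else is named, and a barrier is counted from the complex of the two partners.

Begin near the reactant end and look at the two gaps between the partners, from C7 to C9 and from C8 to C5: at 2% of the stretch of the path in which the bonds change the electronic energy at B3LYP-D3(BJ)/def2-SVP in the gas phase is 3.8 kcal/mol above the complex of the two partners, with C7-C9 at 2.85 Å (bond order 0.05), C8-C5 at 2.68 Å (0.07).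

Next, look for the top of the hill. In the calculation, the transition state comes at 29% of the stretch of the path in which the bonds change, and judged by how far the bond changes have come, the transition state is early. The climb to it comes out as a 7.5 kcal/mol barrier in electronic energy above the complex of the two partners at B3LYP-D3(BJ)/def2-SVP in the gas phase. A second energy evaluation on the same geometries yields an 8.9 kcal/mol barrier in electronic energy above the complex of the two partners at ωB97M-V/def2-TZVP//B3LYP-D3(BJ)/def2-SVP in the gas phase.

What about the shape of the change? Here along the path the bonds change in one stage. For each of the two new bonds you can also ask where its own midpoint falls: C7-C9 reaches half of its change at 55% of the stretch of the path in which the bonds change, and C8-C5 reaches half of its change at 44% of that stretch.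

Finally, go on toward the product end and look again at the same two distances, at their bond orders, and at the energy: at 74% of the stretch of the path in which the bonds change the electronic energy at B3LYP-D3(BJ)/def2-SVP in the gas phase is 26.0 kcal/mol below the complex of the two partners, with C7-C9 at 2.04 Å (bond order 0.69), C8-C5 at 1.67 Å (0.91).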